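`[H]/N=[C-:9]/[NH+:6]=[C:4](/C)[CH:8](C)[CH3:1]>>[H]/N=[C:9](/[NH:6]/[C:4](C)=[CH:8]\C)[CH3:1]`

On the way to the transition state, is it the carbon drawn with the negative charge, between the imine nitrogen and the iminium nitrogen, whose charge changes most toward positive?

As drawn, the starting material is an open chain: an imine nitrogen, a carbon with a formal negative charge, a protonated iminium nitrogen, the iminium carbon with its methyl group, and an isopropyl group at the end. A methyl group of the isopropyl group leaves its carbon and lands on the anionic carbon: C1-C8 breaks, C1-C9 forms. The product is an amidine with an enamine arm.

In e, and in the order reactant end of the path, transition state, product end, the labelled atoms bear these IAO charges, at B3LYP-D3(BJ)/def2-SVP: C9 -0.13, 0.10, 0.27; C1 -0.38, -0.43, -0.42; C8 -0.09, -0.11, -0.16; C4 0.13, 0.05, 0.09; N6 -0.14, -0.21, -0.33.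

C9 is the carbon drawn with the minus sign, held between the two nitrogen atoms, and the largest shift toward positive charge among the labelled atoms on the way to the transition state is C9's: 0.23 e. About half of the shift in charge on the labelled atoms is done by the transition state.

Again reactant end, transition state, product end of the path: the Wiberg orders (IAO basis, at B3LYP-D3(BJ)/def2-SVP) of the bonds that change: C1-C9 0.02, 0.37, 1.00; C1-C8 1.00, 0.55, 0.00; C4-C8 1.00, 1.33, 1.83; N6-C4 1.54, 1.24, 1.04.

C1 is the migrating methyl carbon, bound to the isopropyl carbon C8 at the start and to C9 at the end, and the bonds that form or break have come about equally far at the transition state: between 36% and 45% of their change in bond order. The synchronicity at the transition state is 0.88: it is counted only over the bonds that form or break (C1-C9 and C1-C8), not over those that only change their order, and 1 would mean that all of them have gone through the same share of their change in bond order.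

For the methyl group to travel from the isopropyl carbon to the amidine carbon, the calculation gives a barrier of 41.3 kcal/mol in electronic energy above the minimum at the reactant end of the path at ωB97M-V/def2-TZVP//B3LYP-D3(BJ)/def2-SVP in the gas phase.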